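In the diene `[CH2:2]=[CH:7]/[CH:9]=[CH:8]/Cl` a chlorine atom sits on the terminal carbon C8, while the other terminus, C2, is an unsubstituted methylene end; C9 and C7 are the inner carbons between them. In the ring partner `O=C1CC[CH:1]=[C:3]1Br` the double bond C3-C1 lies inside a five-membered ring. C3 carries a bromine atom and is bonded directly to the carbonyl carbon, whereas C1 carries a hydrogen and adjoins a ring methylene group. The labelled reaction is `Cl/[CH:8]=[CH:9]/[CH:7]=[CH2:2].O=C1CC[CH:1]=[C:3]1Br>>O=C1CC[C@H:1]2[C@H:8](Cl)[CH:9]=[CH:7][CH2:2][C@@:3]12Br`. Two bonds form: C2-C3 closes between the methylene end and the brominated carbon, and C8-C1 closes between the chlorinated carbon and the hydrogen-bearing ring carbon. Among the former double bonds, C2-C7 drops to a single bond, C9-C8 drops to a single bond, and C3-C1 drops to a single bond. The inner bond C7-C9 rises to a double bond. The product `O=C1CC[C@H:1]2[C@H:8](Cl)[CH:9]=[CH:7][CH2:2][C@@:3]12Br` is thus a new cyclohexene fused to the cyclopentanone, with bromine at the ring junction C3 and chlorine on C8, the position neighbouring the other ring junction. At the saddle point the reacting atoms form a ring of six atoms, and the approach is exo. The saddle point and the minima on both sides were optimised at B3LYP-D3(BJ)/def2-SVP in the gas phase; every other level enters as a single point on those structures. How high is the barrier at the level that produced the geometries? What do the other two levels give for the same saddle point, and how large is each shift against the starting level? As a convention, energies are given in electronic energy at B3LYP-D3(BJ)/def2-SVP in the gas phase, unless something else is named, and a barrier is counted from the separated molecules. For the climb to the saddle point, keeping the structures of the saddle point and of the minima on both sides as B3LYP-D3(BJ)/def2-SVP gave them, the barrier in electronic energy above the separated molecules in the gas phase is 15.0 kcal/mol at B3LYP-D3(BJ)/def2-SVP, 19.7 kcal/mol at ωB97X-D/def2-SVP and 24.1 kcal/mol at ωB97X-D/def2-TZVP. The reaction energy is a separate quantity, and the level of the geometries gives a reaction energy in electronic energy between the separate, relaxed molecules of the two sides at B3LYP-D3(BJ)/def2-SVP in the gas phase that comes to -43.6 kcal/mol. With the other functional and the same basis set the calculation finds a reaction energy in electronic energy between the separate, relaxed molecules of the two sides at ωB97X-D/def2-SVP//B3LYP-D3(BJ)/def2-SVP in the gas phase that comes to -49.3 kcal/mol. The triple-zeta single points yield a reaction energy in electronic energy between the separate, relaxed molecules of the two sides at ωB97X-D/def2-TZVP//B3LYP-D3(BJ)/def2-SVP in the gas phase that comes to -41.1 kcal/mol. The shifts of the barrier come next, in the same order of levels. Set against B3LYP-D3(BJ)/def2-SVP, ωB97X-D/def2-SVP//B3LYP-D3(BJ)/def2-SVP raises the barrier, counted from the separated molecules, by 4.8 kcal/mol, both in electronic energy in the gas phase. Set against B3LYP-D3(BJ)/def2-SVP, ωB97X-D/def2-TZVP//B3LYP-D3(BJ)/def2-SVP raises the barrier, counted from the separated molecules, by 9.1 kcal/mol, both in electronic energy in the gas phase.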